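`C[Si](C)(C)[N:7]=[N+:1]=[N-:8].CC(=O)N[CH:4]=[CH2:3]`

At the saddle point the reacting atoms N7, N1, N8, C4 and C3 form a ring of five atoms. Three of them come from the azide `C[Si](C)(C)[N:7]=[N+:1]=[N-:8]`, where N7 carries the trimethylsilyl group, N1 is the central nitrogen with the positive formal charge and N8 is the terminal nitrogen with the negative one. The other two come from the alkene `CC(=O)N[CH:4]=[CH2:3]`, where C4 bears the acetamide nitrogen and C3 is the methylene end.

Which bonds must change to reach `CC(=O)N[C@H:4]1[N:8]=[N:1][N:7]([Si](C)(C)C)[CH2:3]1`? N7-C3 forms and N8-C4 forms, so the silylated nitrogen ends up on the methylene carbon and the terminal nitrogen on the carbon that bears the amide. C3-C4 drops to a single bond, and N7-N1 drops to a single bond as well. The formal charges on N1 and N8 are gone in the product as drawn.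

Where do the geometries come from? The saddle point, the two reactants and the product were optimised at B3LYP-D3(BJ)/def2-SVP in the gas phase. Each other level enters as a single point on these structures.

How high is the barrier of this step, and how does the number differ between one level and the next? Before any energy the convention has to be fixed: energies are given in electronic energy at B3LYP-D3(BJ)/def2-SVP in the gas phase, unless something else is named, and a barrier is counted from the separated molecules.

What does the change of level do to the barrier? For one of the two triple-zeta levels, set against B3LYP-D3(BJ)/def2-SVP, M06-2X/def2-TZVP//B3LYP-D3(BJ)/def2-SVP raises the barrier, counted from the separated molecules, by 9.0 kcal/mol, both in electronic energy in the gas phase.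

And for the other? Here, set against B3LYP-D3(BJ)/def2-SVP, ωB97M-V/def2-TZVP//B3LYP-D3(BJ)/def2-SVP raises the barrier, counted from the separated molecules, by 6.5 kcal/mol, both in electronic energy in the gas phase.

What are the barriers themselves, in the same order of levels? The calculation finds that on the geometries optimised at B3LYP-D3(BJ)/def2-SVP, the saddle point's and those of the minima on both sides, the barrier in electronic energy above the separated molecules in the gas phase comes to 17.3 kcal/mol at B3LYP-D3(BJ)/def2-SVP, 26.3 kcal/mol at M06-2X/def2-TZVP and 23.8 kcal/mol at ωB97M-V/def2-TZVP.

What does the step give back once the ring is closed? The geometry's own level yields a -19.2 kcal/mol reaction energy in electronic energy between the separate, relaxed molecules of the two sides at B3LYP-D3(BJ)/def2-SVP in the gas phase. The next level in the order has a -18.6 kcal/mol reaction energy in electronic energy between the separate, relaxed molecules of the two sides at M06-2X/def2-TZVP//B3LYP-D3(BJ)/def2-SVP in the gas phase. For the remaining level the result is a -22.4 kcal/mol reaction energy in electronic energy between the separate, relaxed molecules of the two sides at ωB97M-V/def2-TZVP//B3LYP-D3(BJ)/def2-SVP in the gas phase.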